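Reading `FC(F)/[CH:4]=[CH:6]/[CH:2]=[CH:9]/CCCC[CH:1]=[CH2:7]>>FC(F)[C@H:4]1[CH2:7][C@H:1]2CCCC[C@H:9]2[CH:2]=[CH:6]1` from the left, C4 carries a difluoromethyl group and stands at one end of two conjugated double bonds, C4-C6 and C2-C9. At the other end of this unit, C9 carries a chain of four methylene groups that reaches C1. C1 and the methylene end C7 make up the terminal double bond, C1-C7. As drawn, from left to right, this step is an intramolecular Diels-Alder reaction. On the right of the arrow, two bonds form, C9-C1 and C4-C7. C2-C6 rises to a double bond, while C9-C2, C6-C4 and C1-C7 each drop to a single bond. The difluoromethyl group stays on C4. The product as drawn has two six-membered rings that share one bond.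

How high is the barrier of this step? From which point is it counted? What do other levels of theory give on the same geometries, and what does a change of medium do? What follows is electronic energy at ωB97M-V/def2-TZVP on geometries from B3LYP-D3(BJ)/def2-SVP in the gas phase wherever nothing else is named, with each barrier counted from the reactant at its lowest located minimum. The calculation finds a barrier of 25.1 kcal/mol in electronic energy above the reactant at its lowest located minimum at ωB97M-V/def2-TZVP//B3LYP-D3(BJ)/def2-SVP in the gas phase. The saddle point has a cis ring fusion.

The end of the path on the reactant side is a minimum of its own, and a count can start there too. From that minimum, the path has a barrier of 18.7 kcal/mol in electronic energy above the minimum at the reactant end of the path at ωB97M-V/def2-TZVP//B3LYP-D3(BJ)/def2-SVP in the gas phase.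

Next comes the level of theory. On the geometries optimised at B3LYP-D3(BJ)/def2-SVP, the saddle point's and those of the minima on both sides, the barrier in electronic energy above the reactant at its lowest located minimum in the gas phase comes to 18.0 kcal/mol at B3LYP-D3(BJ)/def2-SVP, 24.1 kcal/mol at M06-2X/def2-TZVP, 20.9 kcal/mol at PBE0-D3(BJ)/def2-TZVP and 25.1 kcal/mol at ωB97M-V/def2-TZVP. The geometry's own level serves as the reference for two shifts. Set against B3LYP-D3(BJ)/def2-SVP, M06-2X/def2-TZVP//B3LYP-D3(BJ)/def2-SVP raises the barrier, counted from the reactant at its lowest located minimum, by 6.1 kcal/mol, both in electronic energy in the gas phase. Set against B3LYP-D3(BJ)/def2-SVP, PBE0-D3(BJ)/def2-TZVP//B3LYP-D3(BJ)/def2-SVP raises the barrier, counted from the reactant at its lowest located minimum, by 2.9 kcal/mol, both in electronic energy in the gas phase.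

The medium comes last. Going from the gas phase to a conductor-like polarizable continuum model of acetonitrile at B3LYP-D3(BJ)/def2-SVP, in electronic energy, raises the barrier, counted from the reactant at its lowest located minimum, by 1.6 kcal/mol, and going from the gas phase to the SMD (solvation model based on density) continuum model of acetonitrile at B3LYP-D3(BJ)/def2-SVP, in electronic energy, raises the barrier, counted from the reactant at its lowest located minimum, by 1.6 kcal/mol. For the second solvent, going from the gas phase to a conductor-like polarizable continuum model of toluene at B3LYP-D3(BJ)/def2-SVP, in electronic energy, moves the barrier, counted from the reactant at its lowest located minimum, by 0.9 kcal/mol, which counts as about the same, and going from the gas phase to the SMD (solvation model based on density) continuum model of toluene at B3LYP-D3(BJ)/def2-SVP, in electronic energy, raises the barrier, counted from the reactant at its lowest located minimum, by 1.1 kcal/mol.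

Where does the step lead? The step has a -45.2 kcal/mol reaction energy in electronic energy between the minima at the two ends of the path at ωB97M-V/def2-TZVP//B3LYP-D3(BJ)/def2-SVP in the gas phase. The path shows a -42.0 kcal/mol reaction energy in electronic energy between the minima at the two ends of the path at B3LYP-D3(BJ)/def2-SVP in the gas phase.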